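Let us start with what is drawn on the board: `[H]/[N:4]=[CH:6]/C=C.C[CH2:8][CH2:5][OH:7]>>[O:7]=[CH2:5].C=C[CH:6]([NH2:4])[CH2:8]C`. On the left, `[H]/[N:4]=[CH:6]/C=C` has a vinyl group on C6, and C6 is doubly bonded to N4, which carries a hydrogen. Beside it stands `C[CH2:8][CH2:5][OH:7]`, where O7 holds H7, C5 carries O7, and C8 joins C5 to a methyl group. If we read across the arrow, C8 with its methyl group leaves C5 and ends up on C6, while H7 leaves O7 and ends up on N4. So C5-C8 breaks and O7-H7 breaks, and C8-C6 forms and H7-N4 forms. Meanwhile C5-O7 rises to a double bond and C6-N4 drops to a single bond. That makes two bonds that form and two that break. At the transition state the reacting atoms N4, C6, C8, C5, O7 and H7 make up a ring of six atoms.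

What would we say from these structures alone? The forecaster reasoned that this step would have to cleave an unactivated carbon-carbon single bond with no leaving group and no charge to help it. It thought the vinyl group on C6 should help only a little. It reasoned that the methyl group on C8 should ease the passage of the transferred carbon. The forecaster concluded that all this would keep the barrier high.

Then comes the question of sequence. The forecaster expected the light hydrogen to move first, with H7-N4 changing before O7-H7. It reasoned that the oxygen would grow more willing to push C8 off its carbon as the proton departed. The carbon-carbon cleavage was thought to lag and to be the slow, costly part, so the transition state should sit late. The forecaster expected a path in two stages because the hydrogen motion would precede the carbon shift.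

Now we turn to the path itself, and two conventions go on the corner of the board. By bond order is meant the Wiberg bond order in the IAO basis. Unless something else is named, an energy here is an electronic energy at B3LYP-D3(BJ)/def2-SVP in the gas phase, and a barrier is counted from the complex of the two partners.

We begin near the reactant end of the stretch, and we look at the four bonds that carry the exchange: C8-C6, H7-N4, C5-C8 and O7-H7. 1% into the stretch of the path in which the bonds change, the electronic energy at B3LYP-D3(BJ)/def2-SVP in the gas phase stands at 28.3 kcal/mol above the complex of the two partners; C8-C6 is 2.78 Å long (bond order 0.02), H7-N4 is 1.58 Å long (0.18), C5-C8 is 1.70 Å long (0.94), O7-H7 is 0.99 Å long (0.71).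

Where along this stretch does the saddle point lie? The transition state comes at 40% of the stretch of the path in which the bonds change. On its character, the blind forecast that the transition state would be late holds: judged by how far the bond changes have come, the transition state is late.

How high is that saddle? The calculation finds a barrier of 67.0 kcal/mol in electronic energy above the complex of the two partners at B3LYP-D3(BJ)/def2-SVP in the gas phase. Right beside it stands a barrier of 74.2 kcal/mol in electronic energy above the complex of the two partners at ωB97M-V/def2-TZVP//B3LYP-D3(BJ)/def2-SVP in the gas phase. The blind forecast of 52.0 kcal/mol for the barrier in electronic energy above the complex of the two partners at B3LYP-D3(BJ)/def2-SVP in the gas phase was 15.0 kcal/mol too low.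

Do the bonds change together, or one after the other? We take C8-C6 as our yardstick for the others. Along the path C8-C6 lags behind H7-N4, and along the path C8-C6 lags behind C5-C8. For the two bonds at H7, O7-H7 is half changed at 27% of the stretch of the path in which the bonds change, and H7-N4 is half changed at 27% of that stretch. Around C8, C5-C8 is half changed at 35% of that stretch, and C8-C6 is half changed at 58% of that stretch. The blind forecast that H7-N4 would change before O7-H7 along the path does not hold: along the path O7-H7 and H7-N4 change together. The forecast that the path would run in two stages does not hold: the path has a single stage.

Now we move past the saddle and keep our eyes on the same four bonds, with C8-C6 and C5-C8 at the centre of the board. 74% into the stretch of the path in which the bonds change, the electronic energy at B3LYP-D3(BJ)/def2-SVP in the gas phase stands at 53.6 kcal/mol above the complex of the two partners; C8-C6 is 2.16 Å long (bond order 0.65), H7-N4 is 1.02 Å long (0.85), C5-C8 is 2.57 Å long (0.07), O7-H7 is 1.80 Å long (0.06). The point at 74% of that stretch is not the path's end: its energy stands 45.7 kcal/mol above the minimum at the product end of the path. The calculation has a reaction energy in electronic energy between the minima at the two ends of the path at B3LYP-D3(BJ)/def2-SVP in the gas phase that comes to 7.9 kcal/mol.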